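`[H]/[N:4]=[C:1](N)/[CH:6]=[CH:7]\N`

The atoms at which the bonds change make up a ring of four: N4, C1, C6 and C7. In the reactant `[H]/[N:4]=[C:1](N)/[CH:6]=[CH:7]\N` three of the four links of this ring are already there. N4 is the imine nitrogen, doubly bonded to C1 and carrying one hydrogen. C1 bears an amino group and is singly bonded to C6. C6 is doubly bonded to C7, and C7 bears the second amino group. The chain thus runs from N4 through C1 and C6 to C7, and only its two ends are unconnected. In the product `N[C:1]1=[CH:6][C@@H:7](N)[NH:4]1` these ends are joined, so a four-membered ring with one nitrogen closes. C7-N4 forms as the one new bond. Within the chain the double bonds change places. C1-N4 drops to a single bond, C1-C6 rises to a double bond, and C6-C7 drops to a single bond. C7 ends with four single bonds, to N4, to C6, to its amino group and to its hydrogen, and it is a stereocentre in the product. No atom leaves and no hydrogen moves.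

Three questions are open. How high is the barrier to this ring closure? Where on the path does the transition state lie? How long is C7-N4 near the top, and how long is it at the product end of the stretch?

Two conventions come ahead of the numbers. For the energies, unless something else is named, an energy here is an electronic energy at B3LYP-D3(BJ)/def2-SVP in the gas phase, and a barrier is counted from the minimum at the reactant end of the path. For the electronic structure, the charges are IAO charges and the bond orders are of Wiberg's kind, in the IAO basis.

The quantity to watch is the distance between the two chain ends, along with the bond order between them. On the reactant side of the top the calculation gives this: 27% into the stretch of the path in which the bonds change, the electronic energy at B3LYP-D3(BJ)/def2-SVP in the gas phase stands at 54.9 kcal/mol above the minimum at the reactant end of the path; C7-N4 is 2.19 Å long (bond order 0.27). As for the shape of the profile, the path runs in one stage. As for the position of the top, the transition state comes at 36% of the stretch of the path in which the bonds change. The calculation gives for the closure a barrier of 55.6 kcal/mol in electronic energy above the minimum at the reactant end of the path at B3LYP-D3(BJ)/def2-SVP in the gas phase. On the same geometries the second method gives a barrier of 53.8 kcal/mol in electronic energy above the minimum at the reactant end of the path at ωB97M-V/def2-TZVP//B3LYP-D3(BJ)/def2-SVP in the gas phase.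

Beyond the top, the thing to look at is again the contact of N4 with C7, now at the point where the four changing bonds have come close to their final values. How long is the new bond there, and where does the energy stand? According to the calculation, 99% into the stretch of the path in which the bonds change, the electronic energy at B3LYP-D3(BJ)/def2-SVP in the gas phase stands at 38.9 kcal/mol above the minimum at the reactant end of the path; C7-N4 is 1.63 Å long (bond order 0.84).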